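At the reactant end of the path the molecule is an open-chain azide, `C/[C:4]([N:1]=[N+:2]=[N-:6])=[N:7]\c1ccc([N+](=O)[O-])cc1`. Its central carbon, C4, carries a methyl group, a single bond to N1 and a double bond to N7. N1 is the inner nitrogen of the azide group, which runs on through N2 to N6. As drawn, N2 bears a positive formal charge and N6 a negative one. N7 in turn carries a benzene ring with a nitro group in the para position. N6 and N7 stand unbonded in this structure, and four bonds lie between them along the chain through N2, N1 and C4.

The step as drawn is `C/[C:4]([N:1]=[N+:2]=[N-:6])=[N:7]\c1ccc([N+](=O)[O-])cc1>>C[c:4]1[n:1][n:2][n:6][n:7]1-c1ccc([N+](=O)[O-])cc1`. As drawn, from left to right, this step is an azide-tetrazole ring closure.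

Reactant and product are isomers: no atom enters and none leaves. The product holds a five-membered ring of one carbon and four nitrogen atoms. The ring runs through C4, N1, N2, N6 and N7, taken in that order. The methyl group stays on C4 and the nitrophenyl group stays on N7, both outside the ring. The one new bond is N7-N6, which closes the ring, and no bond breaks as drawn. In the drawn product the formal charges of N2 and N6 are gone, and the formal charges that remain stand on the nitro group.

For the bonds of the chain, bond orders are Wiberg bond orders in the IAO basis. Further bonds appear among the changes of computed bond order: the order of C4-N1 goes up, and those of N7-C4 and N2-N6 go down, though in the drawing, with the product in its Kekulé form, N2-N6 stays double and N1-N2 drops from double to single. The methyl group, the nitro group and the benzene ring hold no bond on this list.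

From these structures the open questions can be put plainly. How many stages does the path have? How high does the transition state stand, and where on the path does it lie? How long is N7-N6 at the points beyond it, and what bond order has it reached there?

As for the course of the reaction from the open chain to the ring, the path runs in one stage. Height is the next matter. Barriers are counted from the minimum at the reactant end of the path; unless something else is named they are given in electronic energy, in the gas phase, at B3LYP-D3(BJ)/def2-SVP. The climb to the transition state comes to a barrier of 15.2 kcal/mol in electronic energy above the minimum at the reactant end of the path at B3LYP-D3(BJ)/def2-SVP in the gas phase. Beside it stands a barrier of 15.8 kcal/mol in electronic energy above the minimum at the reactant end of the path at ωB97M-V/def2-TZVP//B3LYP-D3(BJ)/def2-SVP in the gas phase.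

Where on the path does this transition state lie? The transition state comes at 35% of the stretch of the path in which the bonds change. Judged by how far the bond changes have come, the transition state is early.

Beyond the transition state, the atoms to look at are N7 and N6, the two ends of the chain that is closing into a ring. 50% into the stretch of the path in which the bonds change, the electronic energy at B3LYP-D3(BJ)/def2-SVP in the gas phase stands at 14.3 kcal/mol above the minimum at the reactant end of the path; N7-N6 is 1.97 Å long (bond order 0.51). The same two atoms deserve a second look at the close of the stretch. 100% into that stretch the energy stands at -3.7 kcal/mol; N7-N6 is 1.42 Å long (bond order 1.11). The point at 100% of that stretch is not the path's end: its energy stands 5.2 kcal/mol above the minimum at the product end of the path. The step comes out with a -8.9 kcal/mol reaction energy in electronic energy between the minima at the two ends of the path at B3LYP-D3(BJ)/def2-SVP in the gas phase.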